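`C=C[N:3]=[N+:7]=[N-:4].COC[C:6](C)=[CH2:1]`

The azide nitrogen N3 carries a vinyl group, the alkene carbon C6 carries a methyl group and a methoxymethyl group, and its neighbour C1 is an unsubstituted methylene end; the step as drawn is `C=C[N:3]=[N+:7]=[N-:4].COC[C:6](C)=[CH2:1]>>C=C[N:3]1[N:7]=[N:4][CH2:1][C@@:6]1(C)COC`. The step drawn here, read from left to right, is a 1,3-dipolar cycloaddition of an azide to an alkene. Two bonds form, N3-C6 and N4-C1. At the transition state the reacting atoms form a ring of five atoms. The product `C=C[N:3]1[N:7]=[N:4][CH2:1][C@@:6]1(C)COC` keeps the vinyl group on N3, and C6 is now a quaternary carbon bonded to N3, C1, the methyl group and the methoxymethyl group.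

The forecaster reasoned that neither partner has a strongly polarized frontier orbital. The forecaster judged the methyl group and the ether-bearing methylene on C6 to be weakly donating, and it expected neither to lower the barrier strongly. The forecaster expected the quaternary centre forming at C6 beside the vinyl-bearing N3 to add to the barrier. For the reaction energy, the forecaster reasoned that two sigma bonds replace one pi bond of the alkene and one of the azide. The forecaster expected an exothermic step, with the azide giving up its cumulene-type bonding. The loss of conjugation between the vinyl group and the azide should trim that release of energy, and the new ring with its quaternary carbon should trim it further.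

The setting, unless another is named: electronic energy, ωB97M-V/def2-TZVP//B3LYP-D3(BJ)/def2-SVP, the gas phase, with a barrier measured from the separated molecules. The calculation finds a 20.2 kcal/mol barrier in electronic energy above the separated molecules at ωB97M-V/def2-TZVP//B3LYP-D3(BJ)/def2-SVP in the gas phase. The blind forecast of 25.0 kcal/mol for the barrier in electronic energy above the separated molecules at ωB97M-V/def2-TZVP//B3LYP-D3(BJ)/def2-SVP in the gas phase came out 4.8 kcal/mol too high. With zero-point energy included, the step shows a 21.1 kcal/mol barrier in electronic energy with zero-point energy above the separated molecules at ωB97M-V/def2-TZVP//B3LYP-D3(BJ)/def2-SVP in the gas phase. Passing to enthalpy brings a 20.6 kcal/mol barrier in enthalpy above the separated molecules at ωB97M-V/def2-TZVP//B3LYP-D3(BJ)/def2-SVP in the gas phase. The harmonic free energy then gives a 33.5 kcal/mol barrier in free energy (harmonic, 1 atm) above the separated molecules at ωB97M-V/def2-TZVP//B3LYP-D3(BJ)/def2-SVP in the gas phase. The treatment of low modes after Grimme gives each vibration an entropy between that of a harmonic oscillator and that of a free rotor, the closer to the rotor the softer the vibration, while zero-point energy and enthalpy stay harmonic. This treatment yields a 34.3 kcal/mol barrier in free energy (low modes after Grimme, 1 atm) above the separated molecules at ωB97M-V/def2-TZVP//B3LYP-D3(BJ)/def2-SVP in the gas phase. Changing the standard state from a pressure to a concentration gives a 32.4 kcal/mol barrier in free energy (low modes after Grimme, 1 M) above the separated molecules at ωB97M-V/def2-TZVP//B3LYP-D3(BJ)/def2-SVP in the gas phase.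

The count can also start from the complex that the two molecules form. From this zero the electronic energy shows a 24.2 kcal/mol barrier in electronic energy above the complex of the two partners at ωB97M-V/def2-TZVP//B3LYP-D3(BJ)/def2-SVP in the gas phase. The free energy with low modes after Grimme, from the same complex, comes to a 26.2 kcal/mol barrier in free energy (low modes after Grimme, 1 M) above the complex of the two partners at ωB97M-V/def2-TZVP//B3LYP-D3(BJ)/def2-SVP in the gas phase.

The step ends in the triazoline ring of the product. The step has a -31.5 kcal/mol reaction energy in electronic energy between the separate, relaxed molecules of the two sides at ωB97M-V/def2-TZVP//B3LYP-D3(BJ)/def2-SVP in the gas phase. The blind forecast of -22.0 kcal/mol for the reaction energy in electronic energy between the separate, relaxed molecules of the two sides at ωB97M-V/def2-TZVP//B3LYP-D3(BJ)/def2-SVP in the gas phase came out 9.5 kcal/mol too high. The path shows a -25.1 kcal/mol reaction energy in electronic energy between the minima at the two ends of the path at ωB97M-V/def2-TZVP//B3LYP-D3(BJ)/def2-SVP in the gas phase. The geometry level gives a -21.2 kcal/mol reaction energy in electronic energy between the minima at the two ends of the path at B3LYP-D3(BJ)/def2-SVP in the gas phase.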